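For the step `CC(=O)C[C@@H](O)C#CC#CCCCCC[CH:3]=[CH2:5].C1CCC([C:1]#[N+:7][O-:9])CC1>>CC(=O)C[C@@H](O)C#CC#CCCCCC[C@@H:3]1[CH2:5][C:1](C2CCCCC2)=[N:7][O:9]1`, how far have the new bonds C5-C1 and C3-O9 come at the saddle point, and how high does the barrier lie?

The drawing shows a cycloaddition of a nitrile oxide to a terminal alkene.

The structures give the bond changes. In the substrate, C3 and C5 are the alkene carbons at one end of the long chain: C3 carries the chain, and C5 is the terminal methylene. The two carbon-carbon triple bonds, the hydroxyl group and the ketone lie towards the other end and appear unchanged in the product. In the cyclohexyl nitrile oxide, C1 carries the cyclohexyl ring and is triply bonded to N7. N7 bears a formal positive charge, and O9 bears a formal negative charge. C5-C1 forms, and C3-O9 forms. C5-C3 becomes single, and C1-N7 drops to a double bond. The product holds a new five-membered ring made of three carbons, one nitrogen and one oxygen.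

How high is the barrier, and where does the step finish?

OrbMol v2 (a neural network potential) yielded energies and geometries. The potential imitates ωB97M-V with def2-TZVPD. A small network taught on like steps at the potential's target DFT level corrected both geometries and energies.

How long are the two new bonds at the transition state, and what bond order does each carry? The saddle point shows C5-C1 of length 2.18 Å and C3-O9 at 2.27 Å. For comparison, the ring carries C5-C1 measuring 1.51 Å at the product end of the path and C3-O9 at 1.44 Å at the product end of the path.

Here, the charges and the Wiberg bond orders were computed with GFN2-xTB. The new bonds appear as C5-C1 with a bond order of 0.27 at the saddle point and C3-O9 with a bond order of 0.19. Beside them stand C5-C3 with a bond order of 1.69, C1-N7 with a bond order of 2.11 and N7-O9 with a bond order of 1.35.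

Which partner gives up electrons? In the calculation, the substrate has given up electron density at the saddle point, and the cyclohexyl nitrile oxide has taken up electron density at the transition state.

For this answer, barriers are counted from the isolated molecules, as gas-phase electronic energy. The calculation yields a 10.2 kcal/mol barrier. The step closes with a reaction energy of -51.4 kcal/mol between the separate, relaxed molecules of both sides. The barrier belongs to one initial conformer.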